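The first partner, `Br[C:7]#[N+:5][O-:3]`, is a chain of three reacting atoms: C7 carries a bromine and is drawn with a triple bond to N5, N5 bears a formal positive charge, and the terminal O3 bears a formal negative charge. The second partner, `O=C[C:2](Br)=[CH2:9]`, is an alkene in which C2 carries both a bromine and an aldehyde group, while C9 is an unsubstituted methylene end. The product `O=C[C@@:2]1(Br)[C:7](Br)=[N:5][O:3][CH2:9]1` is a ring of five atoms as drawn, made up of C2, C7, N5, O3 and C9. In it C2 has become a stereocentre with four different neighbours: the aldehyde carbon, the bromine, C7 and C9.

Comparison of the drawings on both sides gives the bonds that must change. C7-C2 forms, joining the two brominated carbons. O3-C9 forms, joining the oxide oxygen to the methylene end. Within the partners, C7-N5 drops to a double bond and C2-C9 drops to a single bond. The reacting atoms form a ring of five atoms at the transition state, and the aldehyde carbonyl group there is s-cis to the reacting C2-C9 double bond.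

The drawings leave several things open. How high is the barrier? Where on the path does the transition state lie? Do the two new bonds change together or one after the other? How far apart are the atoms of each new bond once the top has been passed, and how far apart near the product end?

Energies need a convention: barriers are counted from the complex of the two partners; unless something else is named they are given in electronic energy, in the gas phase, at B3LYP-D3(BJ)/def2-SVP. The progress of a bond needs one as well: bond orders are Wiberg bond orders in the IAO basis. For the climb to the saddle point the calculation gives a barrier in electronic energy above the complex of the two partners at B3LYP-D3(BJ)/def2-SVP in the gas phase that comes to 11.7 kcal/mol. A single-point energy on the same geometries yields a barrier in electronic energy above the complex of the two partners at ωB97M-V/def2-TZVP//B3LYP-D3(BJ)/def2-SVP in the gas phase that comes to 14.3 kcal/mol. As to its position, the transition state lies at 34% of the stretch of the path in which the bonds change.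

The path is now followed from the reactant end to the product end, with attention on the two contacts that close the ring, the carbon-carbon one at the substituted end of the alkene and the oxygen-carbon one at its methylene end. A point beyond the saddle point is worth inspecting for both distances and both bond orders: at 49% of the stretch of the path in which the bonds change the electronic energy at B3LYP-D3(BJ)/def2-SVP in the gas phase is 8.8 kcal/mol above the complex of the two partners, with C7-C2 at 2.13 Å (bond order 0.43), O3-C9 at 2.02 Å (0.46).

The next thing to look at is the same pair of contacts close to the product end, where the values can be set against the single bonds drawn in the ring: at 97% of that stretch the energy is -32.5 kcal/mol, with C7-C2 at 1.61 Å (bond order 0.93), O3-C9 at 1.54 Å (0.88).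

There remains the question of sequence for the two new bonds, and the computed bond orders settle it: along the path O3-C9 and C7-C2 change together.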